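Where does the transition state lie when this four-membered ring comes open?

Let us begin with the drawing and read the groups on the reacting atoms. The step is `COC[C@H:1]1[CH2:10][c:8]2[cH:5][cH:4][cH:2][cH:9][c:7]21>>COC/[CH:1]=[c:7]1/[c:8](=[CH2:10])[cH:5][cH:4][cH:2][cH:9]1`. Start at C1: it carries one hydrogen and a methoxymethyl group, and it is bonded to C7 and C10. The side chain runs from C1 through a methylene carbon to an oxygen that bears a methyl group, and it looks the same on both sides of the arrow. C10 is a methylene carbon bonded to C8. C7 and C8 are the two carbons that the four-membered ring shares with the six-membered ring, and the other atoms of that six-membered ring are C5, C4, C2 and C9, each with one hydrogen. The four-membered ring consists of C1, C10, C8 and C7.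

Now compare the right-hand side. C1-C10 breaks. C1-C7 rises to a double bond, and C8-C10 rises to a double bond, which makes C10 a methylene end on C8. C1 is a stereocentre on the left; on the right it is a double-bond carbon with one hydrogen and the side chain. Inside the six-membered ring, the drawing has C5-C4 and C2-C9 as double bonds, while C8-C7, C9-C7 and C8-C5 drop to single bonds. C7 and C8 each carry a double bond to a carbon outside the ring.

As drawn, from left to right, this step is an electrocyclic ring opening of a cyclobutene.

For the numbers ahead, here the level is B3LYP-D3(BJ)/def2-SVP in the gas phase, energies are told in electronic energy and a barrier is measured from the minimum at the reactant end of the path, save where something else is named. Likewise, bond orders are Wiberg bond orders in the IAO basis. The path has a single stage.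

Now follow the path from the reactant end, with your eye on C1-C10, the bond that breaks. For C1-C10, the point at 2% of the stretch of the path in which the bonds change has an electronic energy at B3LYP-D3(BJ)/def2-SVP in the gas phase of 20.5 kcal/mol above the minimum at the reactant end of the path, with 1.81 Å for C1-C10 (bond order 0.93).

How high does the climb go? The calculation gives a barrier of 39.2 kcal/mol at B3LYP-D3(BJ)/def2-SVP in the gas phase, in electronic energy, above the minimum at the reactant end of the path. Beside it stands a barrier of 43.8 kcal/mol at ωB97M-V/def2-TZVP//B3LYP-D3(BJ)/def2-SVP in the gas phase, in electronic energy, above the minimum at the reactant end of the path.

Where does the transition state lie, judged by the bonds? Judged by how far the bond change has come at the transition state, 46% (under 40% early, over 60% late), the transition state is central; the per cent of the stretch says where it lies on the way, which is another measure.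

Where does C1-C10 stand in its own change? C1-C10 reaches half of its change at 48% of the stretch of the path in which the bonds change.

Once more for C1-C10, the point at 50% of the stretch of the path in which the bonds change has an electronic energy at B3LYP-D3(BJ)/def2-SVP in the gas phase of 38.9 kcal/mol above the minimum at the reactant end of the path, with 2.32 Å for C1-C10 (bond order 0.53).

The point at 50% of that stretch is not the path's end: its energy stands 24.7 kcal/mol above the minimum at the product end of the path. The step carries a 14.2 kcal/mol reaction energy at B3LYP-D3(BJ)/def2-SVP in the gas phase, in electronic energy, between the minima at the two ends of the path.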